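The drawn reaction `C[C:4](=[CH:8][CH-:2][N+:6](c1cccc(C#N)c1)=[CH2:3])[CH3:1]>>C[C:4](/[CH:8]=[CH:2]\[N:6](c1cccc(C#N)c1)[CH3:3])=[CH2:1]` puts a methyl carbon, C1, on the alkene carbon C4 and a methylene carbon, C3, on the positively charged nitrogen N6. As drawn, from left to right, this step is a [1,6] shift of hydrogen from a methyl group, cis to the dipole on the far carbon of the vinyl group, to the methylene end of a vinyl azomethine ylide, giving an N-methyl-1-aminodiene. In the reactant, H1 is one of three hydrogens on C1. C4 carries a second methyl group beside C1 and is double-bonded to C8, a carbon with one hydrogen. C8 is joined to C2, which bears one hydrogen and the formal negative charge. C2 is bonded to N6, which holds the formal positive charge, is double-bonded to C3, and carries a phenyl ring with a cyano group meta to the nitrogen. C3 has two hydrogens. The atoms C1, C4, C8, C2, N6 and C3 make up an open chain of six heavy atoms, with the carbon that bears H1 at one end and the carbon that receives it at the other. H1-C1 breaks and H1-C3 forms. C1-C4 rises to a double bond, C4-C8 drops to a single bond, C8-C2 rises to a double bond, and N6-C3 drops to a single bond. In the product, C1 is a terminal methylene carbon, C3 is a methyl carbon on a neutral N6, and the formal charges are gone. C1-C4 and C8-C2 are the new double bonds of the diene, with C4 and N6 drawn cis across C8-C2. Measured from the reactant at its lowest located minimum, the two barriers share one level, B3LYP-D3(BJ)/def2-SVP in the gas phase, which also gave geometries and harmonic frequencies; in this class one molecule passes through the saddle point. Vibrations keep half a quantum each even at absolute zero: the zero-point energy; its change on the way to the saddle point goes into the barrier. This step shows 4.1 kcal/mol as electronic barrier and 2.9 kcal/mol with zero-point energy, hence a correction of -1.2 kcal/mol. Over 127 counted steps of the class: a median correction of -1.6 kcal/mol, -2.1 kcal/mol to -1.2 kcal/mol for four in five; this step's correction lies at the upper end of that range. To estimate a further step of this class, take 1.6 kcal/mol off its electronic barrier and expect to be within 0.5 kcal/mol, as for at least four in five counted steps. 4.1 kcal/mol less 1.6 kcal/mol leaves 2.5 kcal/mol; computed: 2.9 kcal/mol; the gap, 0.4 kcal/mol, lies inside the margin.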